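Student: How high is the climb when these two molecules join, and what does the transition state look like on the way there?

Tutor: Let us begin with the drawing and read it atom by atom before any energy comes in: `Cl[C:2]1=[CH:1]C[CH:5]=[CH:6]1.Clc1ccccc1[CH:4]=[O:3]>>Clc1ccccc1[C@H:4]1[C@H:1]2C[C@H:5]([CH:6]=[C:2]2Cl)[O:3]1`. The step drawn here, read from left to right, is a hetero-Diels-Alder reaction of a diene with a heterodienophile. Partner A is `Cl[C:2]1=[CH:1]C[CH:5]=[CH:6]1`, which bears C1, C2, C5 and C6, and partner B is `[O:3]=[CH:4]c1ccccc1Cl`, which bears O3 and C4.

Now compare the two sides. Two bonds form, C1-C4 and C5-O3. Within partner A, C1-C2 and C6-C5 each drop to a single bond, and C2-C6 rises to a double bond. Within partner B, C4-O3 drops to a single bond.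

Next, look at what stands around the reacting atoms. C1 is bonded to C2, which bears a chlorine, whereas C5 is bonded to C6, which bears a hydrogen. The methylene group links C1 and C5. C4 bears a hydrogen and the benzene ring with its own chlorine. The two ends of partner A therefore differ, and that leaves three questions. Do the new bonds keep pace? Which partner gives up electrons? What does it cost to bend each partner into shape?

How long are the new bonds at the saddle point? The optimised structure has 1.97 Å for C1-C4 and 2.05 Å for C5-O3 at the transition state. The product has a C1-C4 distance of 1.58 Å at the product end of the path and a C5-O3 distance of 1.46 Å.

To compare their progress, we need bond orders. The bond orders are of Wiberg's kind, in the IAO basis and the charges are IAO charges, at B3LYP-D3(BJ)/def2-SVP. Which new bond has come further? Here the bond order of C5-O3 at the transition state, 0.35, is smaller than that of C1-C4, 0.51. In terms of progress, C1-C4 has covered 54% of the way to its product bond order at the transition state, and C5-O3 has covered 39% of the way to its product bond order. At the transition state, C1-C4 is further along than C5-O3. The two forming bonds have made 47% of their change in bond order on average at the transition state, and the transition state is central. The path has a single stage.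

Now for the electrons. Which way does charge move between the partners? In the calculation, partner A has given up 0.29 e of charge at the transition state, and partner B has taken up 0.29 e of charge at the transition state. The frontier orbitals can be set beside that: the gap from the HOMO of partner A to the LUMO of partner B at B3LYP-D3(BJ)/def2-SVP, 4.1 eV, is smaller than the gap from the HOMO of partner B to the LUMO of partner A at B3LYP-D3(BJ)/def2-SVP, 6.3 eV.

Energies come next. The level is ωB97M-V/def2-TZVP//B3LYP-D3(BJ)/def2-SVP in the gas phase, the energies are given in electronic energy with zero-point energy and a barrier is counted from the separated molecules, unless something else is named. This step's numbers are for its exo transition state, which lies above the endo one. What does the bending cost? For the two partners, the electronic distortion energy of partner B at B3LYP-D3(BJ)/def2-SVP in the gas phase, 15.5 kcal/mol, is smaller than that of partner A, 23.6 kcal/mol. Once bent, the pair meets with an electronic interaction energy of -24.9 kcal/mol between the two distorted partners at the transition state at B3LYP-D3(BJ)/def2-SVP in the gas phase.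

That brings us back to your question: how high is the climb? The calculation gives a 19.4 kcal/mol barrier above the separated molecules, in electronic energy with zero-point energy at ωB97M-V/def2-TZVP//B3LYP-D3(BJ)/def2-SVP in the gas phase. And where does the step end? It ends with a reaction energy of -8.0 kcal/mol between the separate, relaxed molecules of the two sides, in electronic energy with zero-point energy at ωB97M-V/def2-TZVP//B3LYP-D3(BJ)/def2-SVP in the gas phase.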